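The reactant `C[C@@:5](C=O)([CH3:8])[N+:4](C)(C)[O-:6]` is a tertiary amine oxide. Its carbon C5 carries four groups: a formyl group, an unlabelled methyl group, the methyl carbon C8 and the nitrogen N4. C5 bears no hydrogen, and C8 bears three, one of them named H8. N4 holds a formal positive charge and has four substituents: C5, two methyl groups and the oxygen O6. O6 holds a formal negative charge and is bonded to N4 alone. Counted along the bonds, the chain from O6 to H8 passes through N4, C5 and C8. The step as drawn is `C[C@@:5](C=O)([CH3:8])[N+:4](C)(C)[O-:6]>>C[C:5](C=O)=[CH2:8].C[N:4](C)[OH:6]`. The step drawn here, read from left to right, is a Cope elimination. One molecule gives two, and four bonds change in this one step. Two of these concern H8: H8-C8 breaks and H8-O6 forms. The other two lie in the carbon skeleton and at its link to nitrogen: C5-N4 breaks, and C8-C5 rises to a double bond. The formyl group, the unlabelled methyl group on C5, the two methyl groups on N4 and the nitrogen-oxygen bond appear on both sides of the arrow as single units, unchanged in their connections. The new bonds are the double bond C8-C5 in the unsaturated aldehyde `[CH2:8]=[C:5](C)C=O` and the bond H8-O6 in the hydroxylamine `C[N:4](C)[OH:6]`. In the aldehyde, C5 now bears the methyl group and the formyl group, and C8 is a methylene end. One single bond links the new double bond to the carbon-oxygen double bond of the formyl group. In the hydroxylamine, N4 carries two methyl groups and a hydroxyl group, and N4 and O6 are both uncharged as drawn.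

In this class one molecule passes through the saddle point; level, geometries and harmonic frequencies: B3LYP-D3(BJ)/def2-SVP, gas phase; both barriers count from the reactant at its lowest located minimum. Zero-point energy is what a molecule's vibrations keep at absolute zero; a barrier takes in its change from starting point to saddle point. 9.6 kcal/mol in electronic energy, 6.2 kcal/mol with zero-point energy: a correction of -3.4 kcal/mol. 63 reactions counted for the class: a median correction of -4.3 kcal/mol, four in five between -4.8 kcal/mol and -3.5 kcal/mol. A margin of 0.8 kcal/mol around the electronic barrier less 4.3 kcal/mol took in at least four in five of these reactions: keep it for a further reaction. What the median correction gives here, 5.3 kcal/mol, misses the computed 6.2 kcal/mol by 0.9 kcal/mol: outside the margin. With the geometries unchanged, a better level, ωB97M-V/def2-TZVP, gives this step an electronic barrier of 24.0 kcal/mol.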